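What the forecaster could see in this case were the two structures, the bonds that change, the level of theory, the medium and the questions put to it. It saw no energy, no length, no bond order and no charge from the calculation. The step as drawn is `C[c:6]1[n:3][cH:9][cH:11][n:10][n:7]1.CC(=O)N[C:4](C)=[CH2:5]>>CC(=O)N[C@@:4]1(C)[C@:6]2(C)[N:3]=[CH:9][C@@H:11]([N:10]=[N:7]2)[CH2:5]1`. As drawn, from left to right, this step is a Diels-Alder reaction of an azine with an alkene. Partner A is `C[c:6]1[n:3][cH:9][cH:11][n:10][n:7]1`, which bears N3, C6, N7, C9, N10 and C11, and partner B is `[CH2:5]=[C:4](C)NC(C)=O`, which bears C4 and C5.

The drawn structures can be read first. The six-membered ring of partner A holds three nitrogens, N3, N7 and N10, and three carbons, C6, C9 and C11. C6 carries a methyl group and lies between N3 and N7, while C11 bears a hydrogen and lies between C9 and N10. In partner B, C4 carries a methyl group and the amide nitrogen, and C5 is the methylene end of the double bond. Two bonds form, C6-C4 and C11-C5. In the product C6 and C11 are joined by three bridges of two atoms each: N3 and C9, N7 and N10, C4 and C5. As drawn, C4-C5 drops to a single bond. N3-C9 rises to a double bond, and N7-N10 rises to a double bond as well.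

From these structures the forecaster reasoned that the amide nitrogen on C4 would push electron density onto C5. It concluded that C5 should lead the attack on C11, an electrophilic carbon next to a ring nitrogen. The forecaster argued that C6-C4 would join two carbons that both become quaternary and that such a bond would form reluctantly. It expected C11-C5 to be the closer contact at the transition state and C6-C4 to remain a much longer separation. On the energy, the forecaster thought that the ring of partner A would have to give up its stabilization. It judged that the two new fully substituted centres would add to the cost and that attack on the methyl-bearing C6 would be the harder pairing. The forecaster reasoned that the amide nitrogen and the nitrogen-rich ring would lower the cost but that this would leave the step far from facile. It concluded that the transition state would sit roughly midway along the path, with one bond essentially formed and the other distant from its final length.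

The calculation locates a saddle point with a single imaginary frequency of 423i cm-1. The optimised structure has C6-C4 at 2.58 Å at the transition state. The forecast of 2.65 Å for C6-C4 is 0.07 Å longer than the calculated value and counts as a hit. For the other new bond the same structure shows C11-C5 at 1.86 Å. The forecast of 2.05 Å for C11-C5 is 0.19 Å longer than the calculated value. For scale, the path ends with C6-C4 at 1.60 Å at the product end of the path and C11-C5 at 1.55 Å.

Distances alone leave open how much bonding has developed, and the electronic structure speaks to that. Here the bond orders are of Wiberg's kind, in the IAO basis and the charges are IAO charges, at B3LYP-D3(BJ)/def2-SVP. The saddle point carries a C6-C4 bond order of 0.20 at the transition state and a C11-C5 bond order of 0.59. C6-C4 has made 23% of its change in bond order, and C11-C5 has made 61% of its change in bond order. On average the two forming bonds stand at 42% of their change in bond order. The blind forecast that the transition state would be central holds: this is a central transition state. Along the path the bonds change in one stage, and along the path C6-C4 lags behind C11-C5. Among the bonds of the ring and of the alkene, the same structure has an N7-N10 bond order of 1.56 at the transition state, an N3-C9 bond order of 1.63 and a C4-C5 bond order of 1.32.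

Electron flow between the molecules comes next. Partner A has taken up 0.24 e of charge at the transition state, and partner B has given up 0.24 e of charge at the transition state. The orbitals of the separate molecules give a matching pair of numbers to set down, where the gap from the HOMO of partner A to the LUMO of partner B at B3LYP-D3(BJ)/def2-SVP, 6.3 eV, is larger than the gap from the HOMO of partner B to the LUMO of partner A at B3LYP-D3(BJ)/def2-SVP, 4.0 eV.

That leaves the energies. Energies are given in electronic energy at ωB97M-V/def2-TZVP//B3LYP-D3(BJ)/def2-SVP in the gas phase, unless something else is named, and a barrier is counted from the separated molecules. Reshaping the two molecules carries a price, and the electronic distortion energy of partner A at B3LYP-D3(BJ)/def2-SVP in the gas phase, 24.6 kcal/mol, is larger than that of partner B, 15.6 kcal/mol. The balance of the saddle point is then complete: the 24.6 kcal/mol of electronic energy to distort partner A, the 15.6 kcal/mol of electronic energy to distort partner B and the electronic interaction energy of -23.2 kcal/mol between them add up to the barrier of 17.0 kcal/mol in electronic energy above the separated molecules at B3LYP-D3(BJ)/def2-SVP in the gas phase. The step as a whole comes with a reaction energy of -15.4 kcal/mol in electronic energy between the separate, relaxed molecules of the two sides at ωB97M-V/def2-TZVP//B3LYP-D3(BJ)/def2-SVP in the gas phase. For the climb itself, the calculation gives a 23.8 kcal/mol barrier in electronic energy above the separated molecules at ωB97M-V/def2-TZVP//B3LYP-D3(BJ)/def2-SVP in the gas phase. The blind forecast of 27.0 kcal/mol for the barrier in electronic energy above the separated molecules at ωB97M-V/def2-TZVP//B3LYP-D3(BJ)/def2-SVP in the gas phase lies 3.2 kcal/mol over the calculated value.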